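I take the bonds straight from `N#Cc1cccc([C@@H:4]2[CH:8]=[CH:5][O:7]2)c1>>N#Cc1cccc(/[CH:4]=[CH:8]/[CH:5]=[O:7])c1`. O7-C4 breaks. O7-C5 rises to a double bond. C8-C4 rises to a double bond. C5-C8 drops to a single bond. The ring as drawn has four atoms. It opens to a chain with a carbonyl end. The step drawn here, read from left to right, is a four-electron ring opening of a 2H-oxete. C4 carries a hydrogen and the benzene ring, and that benzene ring holds the cyano group. C5 and C8 each carry a hydrogen.

Now my questions. How far has O7-C4 stretched at the transition state? Where do the other three bonds stand? Does O7 collect charge as the ring opens? How high is the climb, and where does the path end?

I start with the breaking bond. The calculation has O7-C4 at 1.47 Å at the reactant end of the path and O7-C4 at 1.97 Å at the transition state.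

Length alone leaves the other bonds open, so I turn to bond orders. Bond orders are Wiberg bond orders in the IAO basis and charges are IAO charges, at B3LYP-D3(BJ)/def2-SVP. The breaking bond has a bond order of 0.51 for O7-C4 at the transition state. O7-C4 has made 48% of its change in bond order. The remaining three show a bond order of 1.36 for O7-C5, a bond order of 1.19 for C8-C4 and a bond order of 1.54 for C5-C8.

Where does that put the saddle point between reactant and product? The transition state is central. And the shape of the path? The path runs in one stage.

Next, the charge on oxygen. The computed structures have O7 with a charge of -0.37 e at the reactant end of the path and O7 with a charge of -0.42 e at the transition state. Its old partner carbon comes with C4 with a charge of 0.11 e at the reactant end of the path and C4 with a charge of 0.07 e at the transition state.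

Now the energy. Barriers are counted from the minimum at the reactant end of the path; unless something else is named they are given in electronic energy, in the gas phase, at ωB97M-V/def2-TZVP//B3LYP-D3(BJ)/def2-SVP. The step has to pass a barrier in electronic energy above the minimum at the reactant end of the path at ωB97M-V/def2-TZVP//B3LYP-D3(BJ)/def2-SVP in the gas phase that comes to 22.1 kcal/mol. Where does it end? The opened chain closes the step with a -26.3 kcal/mol reaction energy in electronic energy between the minima at the two ends of the path at ωB97M-V/def2-TZVP//B3LYP-D3(BJ)/def2-SVP in the gas phase.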